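`C/C=[C:5](/O)[N:8](C)[C-:6]=[NH2+]`

Three atoms, C5, C6 and N8, form the ring in which the bonds of this step change at the saddle point. In the reactant `C/C=[C:5](/O)[N:8](C)[C-:6]=[NH2+]`, N8 carries a methyl group and is bonded both to C5, the alkene carbon that bears the hydroxyl group, and to C6, the carbon drawn with a negative formal charge next to a positively charged terminal nitrogen. In the product `C/C=[C:5](O)\[C:6](N)=[N:8]\C`, the alkenyl carbon has left N8 and sits on C6. The bond C6-C5 forms, and C5-N8 breaks. The bond C6-N8, drawn single in the reactant, rises to a double bond in the product, the double bond from C6 to the terminal nitrogen drops to a single bond, and the formal charges of the reactant are gone. The step is thus a shift of the alkenyl group from nitrogen to the neighbouring carbon, with the methyl group staying on N8 throughout.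

What a review of this case has to settle is narrow. The saddle point and the minima on both sides of it were optimised once, and every other level enters as a single point on those structures. How high is the barrier at the level of the geometries? What do the three remaining levels give for the same structures, and what reaction energy goes with each? How far, and in which direction, does each of them stand from the geometry's own level?

A convention for the energies comes before any of them: the level is B3LYP-D3(BJ)/def2-SVP in the gas phase and the energies are given in electronic energy, unless something else is named; a barrier is counted from the minimum at the reactant end of the path. For the migration of C5, the optimised structures yield a barrier in electronic energy above the minimum at the reactant end of the path at B3LYP-D3(BJ)/def2-SVP in the gas phase that comes to 48.4 kcal/mol. A single point with the dispersion term left out returns a barrier in electronic energy above the minimum at the reactant end of the path at B3LYP/def2-SVP//B3LYP-D3(BJ)/def2-SVP in the gas phase that comes to 48.1 kcal/mol. The next level in the series has a barrier in electronic energy above the minimum at the reactant end of the path at M06-2X/def2-TZVP//B3LYP-D3(BJ)/def2-SVP in the gas phase that comes to 49.9 kcal/mol. The last of the four comes with a barrier in electronic energy above the minimum at the reactant end of the path at ωB97M-V/def2-TZVP//B3LYP-D3(BJ)/def2-SVP in the gas phase that comes to 51.0 kcal/mol.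

The reaction energies are taken in the same order of levels. Between reactant and product the calculation finds a reaction energy of -29.8 kcal/mol in electronic energy between the minima at the two ends of the path at B3LYP-D3(BJ)/def2-SVP in the gas phase. The second entry is a reaction energy of -29.9 kcal/mol in electronic energy between the minima at the two ends of the path at B3LYP/def2-SVP//B3LYP-D3(BJ)/def2-SVP in the gas phase. Then comes a reaction energy of -27.8 kcal/mol in electronic energy between the minima at the two ends of the path at M06-2X/def2-TZVP//B3LYP-D3(BJ)/def2-SVP in the gas phase. The series closes with a reaction energy of -27.4 kcal/mol in electronic energy between the minima at the two ends of the path at ωB97M-V/def2-TZVP//B3LYP-D3(BJ)/def2-SVP in the gas phase.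

There remain the shifts of the barrier against the level of the geometries, which apply to these levels and this one saddle point only. In electronic energy in the gas phase, the change from B3LYP-D3(BJ)/def2-SVP to B3LYP/def2-SVP//B3LYP-D3(BJ)/def2-SVP moves the barrier, counted from the minimum at the reactant end of the path, by 0.3 kcal/mol, which counts as about the same. In electronic energy in the gas phase, the change from B3LYP-D3(BJ)/def2-SVP to M06-2X/def2-TZVP//B3LYP-D3(BJ)/def2-SVP raises the barrier, counted from the minimum at the reactant end of the path, by 1.5 kcal/mol. In electronic energy in the gas phase, the change from B3LYP-D3(BJ)/def2-SVP to ωB97M-V/def2-TZVP//B3LYP-D3(BJ)/def2-SVP raises the barrier, counted from the minimum at the reactant end of the path, by 2.6 kcal/mol.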